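The bonds to be made and broken are those that differ between the two sides of `C/[CH:8]=[CH:2]/Br.C[C:3](=[O:9])[O:4][OH:10]>>C[C@H:8]1[C@H:2](Br)[O:10]1.C[C:3]([OH:9])=[O:4]`: C8-O10, C2-O10 and H10-O9 form, while O10-H10 and O10-O4 break. As drawn, from left to right, this step is an epoxidation of an alkene by a peracid (the Prilezhaev reaction). The alkene `C/[CH:8]=[CH:2]/Br` is a bromopropene, a chain of three carbons with its double bond between C8 and C2. C8 carries a methyl group and one hydrogen; C2 carries a bromine atom and one hydrogen. The methyl group and the bromine atom are drawn trans across the double bond. The two alkene carbons thus bear different groups, one a carbon substituent and the other a halogen. The peracid `C[C:3](=[O:9])[O:4][OH:10]` is peracetic acid. Its C3 carries a methyl group, the doubly bonded O9 and the singly bonded O4. O4 is joined to O10, and O10 carries H10, so that O10 stands at the end of the chain.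

On the alkene side, O10 becomes bonded to both C8 and C2, and C8-C2 drops to a single bond. The product `C[C@H:8]1[C@H:2](Br)[O:10]1` is an epoxide. An epoxide has a three-membered ring. Here the ring consists of C8, C2 and O10, with the methyl group still on C8 and the bromine atom still on C2. No bond to the methyl group or to the bromine atom changes.

On the peracid side, O10 departs from O4 and H10 passes from O10 to O9. C3-O9 drops to a single bond, and O4-C3 rises to a double bond. The product `C[C:3]([OH:9])=[O:4]` is acetic acid. In it O9 is the hydroxyl oxygen and O4 the carbonyl oxygen, so the two oxygens on C3 have exchanged their roles. The methyl group on C3 stays in place. H10 thus ends on the oxygen that carried the double bond in the peracid, and O10, the atom that held H10, ends in the ring.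

Energies are electronic, at B3LYP-D3(BJ)/def2-SVP in the gas phase, counted from the complex of the two partners; how far a bond has come means the share made of its change in Wiberg bond order between the path's two ends. This step's barrier is 21.2 kcal/mol and its reaction energy -54.3 kcal/mol. At the saddle point C8-O10 measures 1.92 Å (bond order 0.38), C2-O10 measures 2.21 Å (bond order 0.25), H10-O9 measures 1.60 Å (bond order 0.17), O10-H10 measures 1.02 Å (bond order 0.70) and O10-O4 measures 1.85 Å (bond order 0.49). 29%: so far, on the mean, the several forming and breaking bonds have come at the saddle point; over 120 steps of the class, computed alike, the median is 28%, and the middle eight tenths run from 23% to 32%: this step lies inside that span. Of these steps the half with a reaction energy of -52.6 kcal/mol or under has its saddle points at a median of 27%, the other half at 29%: in this class the bonds have come less far at the saddle points of the more downhill steps; this step is of the more downhill half. Three classes, computed alike and ordered by their median reaction energies, each with that median and, behind it, the median of how far the bonds have come at its saddle points: this step's own class, 120 steps: -52.6 kcal/mol, 28%; 299 steps of the kind a 1,3-dipolar cycloaddition of a sulfine (a thiocarbonyl oxide) to an alkene: -30.6 kcal/mol, 37%; 45 steps of the kind a loss of dihydrogen from a cyclohexa-1,4-diene to an arene: -3.4 kcal/mol, 47%. Eight of ten or more of the steps of this step's class keep within 5 points of its median; allow for as much on a next step of the class; less far the more downhill that next step is. At the more reliable ωB97M-V/def2-TZVP the median reaction energy for the 1,3-dipolar cycloaddition of a sulfine to an alkene would be about -27 kcal/mol in place of -30.6 kcal/mol.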